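`c1ccc([C:5]#[N+:8][CH2-:4])cc1.c1ccc([C:9]#[CH:6])nc1>>c1ccc([C:5]2=[N:8][CH2:4][C:9](c3ccccn3)=[CH:6]2)cc1`

`c1ccc([C:5]#[N+:8][CH2-:4])cc1.Fc1ccc([C:9]#[CH:6])cc1>>Fc1ccc([C:9]2=[CH:6][C:5](c3ccccc3)=[N:8][CH2:4]2)cc1`

Read from left to right, both reactions drawn here are of one class: each is a 1,3-dipolar cycloaddition of a nitrile ylide to an alkyne.

One change between the two drawings: the aromatic ring on C9. The 2-pyridyl member has a pyridine ring there, joined through the carbon next to the ring nitrogen; the 4-fluorophenyl member has a benzene ring there, with fluorine on the carbon opposite the point of attachment. That group sits right on a reacting atom: C9 takes a new bond in both members. The ylide is the same molecule each time: a benzene ring on C5, C5 triply bonded to N8, which carries the formal plus charge, and N8 joined to C4, a methylene end with the formal minus charge. The alkyne is terminal in both: C6 carries the hydrogen, C9 carries the ring, and C6-C9 is the triple bond. Two bonds form, C5-C6 and C4-C9, and none is drawn as breaking. Each product is a five-membered ring with one nitrogen in it. Going round the ring: C4, N8, C5, C6, C9, back to C4. The carbon-nitrogen triple bond of the ylide is drawn double in the product, and C6-C9 is drawn double too. In the product, C4 is a methylene carbon between N8 and C9, C6 still has its hydrogen, the benzene ring stays on C5, and each member's own ring stays on C9.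

All barriers here are electronic energies in the gas phase; gaps of 1.0 kcal/mol or less are left uncalled; the zero of both barriers is the separated molecules; the energies at both levels rest on the geometries optimised at B3LYP-D3(BJ)/def2-SVP.

The barriers at B3LYP-D3(BJ)/def2-SVP are 2.1 kcal/mol for the 2-pyridyl member and 4.9 kcal/mol for the 4-fluorophenyl member, a gap of 2.8 kcal/mol with the 2-pyridyl member as the lower.

The 2-pyridyl member's barrier stands at 4.0 kcal/mol and the 4-fluorophenyl member's at 6.6 kcal/mol at B3LYP-D3(BJ)/def2-TZVP: the two lie 2.6 kcal/mol apart, and the 2-pyridyl member has the lower barrier.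

The change from B3LYP-D3(BJ)/def2-SVP to B3LYP-D3(BJ)/def2-TZVP moves the 2-pyridyl member's barrier by +1.9 kcal/mol and the 4-fluorophenyl member's by +1.7 kcal/mol; with its sign, as the 4-fluorophenyl member's barrier less the 2-pyridyl member's, the gap reads +2.8 kcal/mol and then +2.6 kcal/mol: a move of 0.2 kcal/mol.

With 136 pairs of 153 reactions of this class counted, the median size of a barrier's move is 1.6 kcal/mol, that of a gap's move 0.3 kcal/mol; 0.6 kcal/mol or less holds for eight of ten gaps; of the 99 pairs whose gap is called at B3LYP-D3(BJ)/def2-SVP, the order is kept at B3LYP-D3(BJ)/def2-TZVP by 87, turned round by none and too close to call for 12; this pair is among those counted.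

Should a further pair of this class come up, carry the gap over from B3LYP-D3(BJ)/def2-SVP to B3LYP-D3(BJ)/def2-TZVP unchanged and allow 0.6 kcal/mol, which covers eight cases of ten; a single barrier is another matter: its median move, 1.6 kcal/mol, is at least twice the gap's, 0.3 kcal/mol; these numbers are on the change of level alone, not on how true either level is.

With 0.2 kcal/mol, the move of this pair's gap lies within the 0.6 kcal/mol that eight of ten keep; the 2-pyridyl member has the lower barrier at B3LYP-D3(BJ)/def2-SVP and at B3LYP-D3(BJ)/def2-TZVP alike: the order holds.

How often such an estimate holds was counted on some computed cases of the class; for further cases it may hold less often.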